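`Fc1c[n:2][c:4]([N:7]=[N+:9]=[N-:8])s1>>Fc1c[n:2]2[n:8][n:9][n:7][c:4]2s1`

`Cc1c[n:2][c:4]([N:7]=[N+:9]=[N-:8])s1>>Cc1c[n:2]2[c:4](s1)[n:7][n:9][n:8]2`

Taken from left to right as drawn, each of the two reactions is an azide-tetrazole ring closure.

The single change between the two structures is one substituent: the fluoro member carries a fluorine atom on a ring carbon where the methyl member carries a methyl group. On the left-hand side of each reaction stands a five-membered ring of sulfur, N2 and three carbons, with an azide chain attached at C4 through N7; N9 bears a positive and N8 a negative formal charge. On the right-hand side, the chain end N8 is bonded to the ring nitrogen N2, closing a new five-membered ring of N2, N8, N9, N7 and C4, fused to the old ring at C4-N2. N2-N8 is the new bond, and no bond breaks. Drawn with localised double bonds, C4-N7 rises to a double bond, and C4-N2 and N7-N9 each drop to a single bond. The formal charges are gone. On both sides the changed group sits further off: sulfur separates its carbon from C4, and one ring carbon separates it from N2.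

Both reaction energies are defined alike: the difference between the reactant and the product, each at its lowest located minimum, with the left-hand side subtracted; lower means further towards the negative; at 1.0 kcal/mol or less apart, two reaction energies are too close to call; reactants and products keep the structures optimised at B3LYP-D3(BJ)/def2-SVP, at whichever level their energy is computed; neither the kind of energy nor the medium changes: each number is an electronic reaction energy in the gas phase.

The reaction energies at B3LYP-D3(BJ)/def2-SVP are 6.6 kcal/mol (the fluoro member) and 5.3 kcal/mol (the methyl member): a difference of 1.3 kcal/mol, and the methyl member lies lower.

The fluoro member's reaction energy at B3LYP-D3(BJ)/def2-TZVP amounts to 6.3 kcal/mol, the methyl member's to 5.0 kcal/mol; the two differ by 1.3 kcal/mol, with the methyl member the lower.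

The methyl member's reaction energy less the fluoro member's equals the energy of an exchange on paper, in which the methyl member's reaction runs forwards and the fluoro member's backwards.

The step from B3LYP-D3(BJ)/def2-SVP to B3LYP-D3(BJ)/def2-TZVP changes the reaction energy of the fluoro member by -0.3 kcal/mol and that of the methyl member by -0.3 kcal/mol; the difference is -1.3 kcal/mol both times: unchanged to the tenth.

From 391 reactions of this class 447 pairs were formed and counted: a reaction energy shifts by 0.1 kcal/mol in the median, a difference by 0.1 kcal/mol (sizes only); eight in ten differences change by 0.3 kcal/mol at most; ranking is possible at B3LYP-D3(BJ)/def2-SVP for 162 pairs: at B3LYP-D3(BJ)/def2-TZVP the ranking comes out the same in 153, opposite in none, too close to call in 9; this pair was itself counted for the class.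

If a pair is a new one of this class, estimate the difference at B3LYP-D3(BJ)/def2-TZVP by the one at B3LYP-D3(BJ)/def2-SVP; eight times out of ten the two lie within 0.3 kcal/mol; the ranking is kept in 153 of 162 ranked pairs; single reaction energies are shifted no more than differences in this class: 0.1 kcal/mol against 0.1 kcal/mol in the median; what is measured is the change of level, not the error of either level.

The rule holds exactly here: the difference is the same to the tenth at both settings; the methyl member stays the lower member, at B3LYP-D3(BJ)/def2-SVP and at B3LYP-D3(BJ)/def2-TZVP.

How often such an estimate holds was counted on some computed cases of the class; for further cases it may hold less often.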